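`C[CH2:8][CH2:7][N:5]=C=N`

Which bonds around C7, C8 and H7 have to be made and broken in `C[CH2:8][CH2:7][N:5]=C=N>>C[CH3:8].N=C=[N+:5]=[CH-:7]`?

Sorted by what happens to the bonds, this step stands with steps that start from one molecule, from two public data sets, recomputed at one level, in which likewise a carbon-hydrogen bond forms, a carbon-carbon bond breaks, a carbon-hydrogen bond breaks and a carbon-nitrogen single bond becomes a double bond. Of a structure only the changing bonds, and which of them have an atom in common, decide on membership; 10 non-hydrogen atoms is the largest member's size.

Take the bonds by their labels: C8-H7 forms, and C7-H7 and C8-C7 break. C7-N5 rises to a double bond. The one reactant, `C[CH2:8][CH2:7][N:5]=C=N`, is a carbodiimide with a propyl group on N5. N5 is doubly bonded to the central carbon of the chain, and that carbon is doubly bonded to a terminal nitrogen that bears one hydrogen. Within the propyl group, C7 is the methylene carbon attached to N5, and it carries two hydrogens, one of which is H7. C8 is the neighbouring methylene carbon: it is bonded to C7 and to the methyl carbon at the end of the group, and it carries two hydrogens of its own. At the saddle point, C7, C8 and H7 form a ring of three atoms, and N5 lies outside it. The step gives two molecules. One is ethane, `C[CH3:8]`, in which C8 bears the former H7 and is now a methyl carbon. The other is `[CH-:7]=[N+:5]=C=N`, in which C7 ends the chain with one hydrogen and a formal negative charge, and N5 bears a formal positive charge.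

One level throughout, B3LYP-D3(BJ)/def2-SVP, geometries and harmonic frequencies included; 298.15 K, an ideal gas at 1 atm; in this class one molecule passes through the saddle point; each barrier is taken from the minimum at the reactant end of the path. From electronic to Gibbs free energy a barrier adds three changes: zero-point energy, thermal enthalpy, and entropy times minus the temperature. This step's barrier is 98.8 kcal/mol in electronic energy and 95.1 kcal/mol in free energy: a correction of -3.7 kcal/mol. -5.5 kcal/mol is the median correction over 89 of the class's steps, and -6.4 kcal/mol to -4.3 kcal/mol holds four in five of them; the step told here lies over that range. A margin of 1.2 kcal/mol around the electronic barrier less 5.5 kcal/mol took in at least four in five of these steps: keep it for a further step. What the median correction gives here, 93.3 kcal/mol, misses the computed 95.1 kcal/mol by 1.8 kcal/mol: outside the margin.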